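What has to happen to the bonds in `CC(C)[C:3]#[N+:5][N-:8][C:6](C)=[C:10](C)[CH3:1]>>CC(C)/[CH:3]=[N:5]/[N:8]=[C:6](/C)[C:10](C)=[CH2:1]`, and how far does the computed barrier of this step shift?

The bond H1-C3 has to form and the bond H1-C1 has to break. The step drawn here, read from left to right, is a [1,6] shift of hydrogen from a methyl group, cis to the dipole on the far carbon of the vinyl group, to the nitrile carbon of an N-vinyl nitrile imine, giving an azine. This shift is one of two rival steps of this nitrile imine, and this calculation does not show it to beat the other, ring closure to a 4H-pyrazole.

Start with the reactant. C3 is the nitrile carbon: it carries an isopropyl group and is triply bonded to N5, which bears the formal positive charge. N5 is joined to N8, which bears the formal negative charge. N8 is bonded to C6, the vinyl carbon on nitrogen, which has a methyl group of its own and is doubly bonded to C10. C10 carries two methyl groups, and one of them, C1, holds H1. In the product, C3 carries the former H1 and the isopropyl group, and C1 is a methylene end. N5-C3 drops to a double bond, C10-C6 drops to a single bond, C1-C10 rises to a double bond and C6-N8 rises to a double bond. The formal charges on N5 and N8 are absent from the product, which is neutral at every atom as drawn.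

No structure was relaxed in a solvent model: each such model acts on the gas-phase geometries as they are; every barrier is taken from the reactant at its lowest located minimum; all barriers rest on electronic energies from B3LYP-D3(BJ)/def2-SVP. This step's barrier is 23.6 kcal/mol in the gas phase and 22.9 kcal/mol in a conductor-like polarizable continuum model of acetonitrile, and the shift is -0.7 kcal/mol. In the class as counted, 99 steps, eight of ten shifts lie from -1.1 kcal/mol to -0.3 kcal/mol, around a median of -0.7 kcal/mol; this step belongs to those counted and lies within that span. As for a further step of this class, the barrier in the gas phase less 0.7 kcal/mol serves as the estimate of the one in the conductor-like model of acetonitrile; the margin on that is 0.4 kcal/mol, the span's greatest distance from the median; the margin tells how well the one medium's barrier can stand in for the other's, nothing on the continuum model's accuracy; with 0.4 kcal/mol of margin on 0.7 kcal/mol, eight cases of ten share the sign of the shift, while its size runs from -1.1 kcal/mol to -0.3 kcal/mol: which way is settled, how far is not. For the step at hand, 23.6 kcal/mol less 0.7 kcal/mol gives 22.9 kcal/mol, the very value computed in the conductor-like model of acetonitrile, to the tenth; with nothing taken off the gap would be 0.7 kcal/mol.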